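`FC(F)(F)[C:7]#[N+:6][O-:3].CC[C:2](C(F)F)=[O:8]`

What is the barrier of the step below, and in how many ways can that one saddle point be quoted? The bonds change in a ring of five atoms, C7, N6, O3, C2 and O8, and the reaction as drawn is `FC(F)(F)[C:7]#[N+:6][O-:3].CC[C:2](C(F)F)=[O:8]>>CC[C@@:2]1(C(F)F)[O:3][N:6]=[C:7](C(F)(F)F)[O:8]1`. The step drawn here, read from left to right, is a 1,3-dipolar cycloaddition of a nitrile oxide to a carbonyl group.

On the left, C7 carries the trifluoromethyl group and is triply bonded to N6, which has a formal positive charge and is joined to O3, with its formal negative charge. In the ketone, C2 carries an ethyl group and a difluoromethyl group and is double-bonded to O8. Two bonds form to close the ring: C7-O8 and O3-C2. O8-C2 drops to a single bond, and C7-N6, drawn triple on the left, is drawn double on the right.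

How high does the saddle point stand above the separated molecules? How far does that figure move when the level of theory changes on unchanged geometries? What does a change of medium do to it? And where does the step lead?

Unless something else is named, an energy here is an electronic energy at ωB97M-V/def2-TZVP on geometries from B3LYP-D3(BJ)/def2-SVP in the gas phase and a barrier is counted from the separated molecules. The calculation assigns the step a barrier of 13.1 kcal/mol at ωB97M-V/def2-TZVP//B3LYP-D3(BJ)/def2-SVP in the gas phase, in electronic energy, above the separated molecules.

Now the geometries stay and the level of theory changes. On the geometries optimised at B3LYP-D3(BJ)/def2-SVP, the saddle point's and those of the minima on both sides, the barrier in electronic energy above the separated molecules in the gas phase comes to 10.5 kcal/mol at B3LYP-D3(BJ)/def2-SVP, 11.7 kcal/mol at M06-2X/6-31G(d), 16.1 kcal/mol at M06-2X/def2-TZVP, 15.6 kcal/mol at ωB97X-D/6-311+G(d,p) and 13.1 kcal/mol at ωB97M-V/def2-TZVP. Each of these levels can also be set against the level that produced the geometries. Taken one at a time, from B3LYP-D3(BJ)/def2-SVP to M06-2X/6-31G(d)//B3LYP-D3(BJ)/def2-SVP the barrier, counted from the separated molecules, rises by 1.2 kcal/mol; both barriers are in electronic energy in the gas phase. With the same starting point, from B3LYP-D3(BJ)/def2-SVP to M06-2X/def2-TZVP//B3LYP-D3(BJ)/def2-SVP the barrier, counted from the separated molecules, rises by 5.6 kcal/mol; both barriers are in electronic energy in the gas phase. In the third comparison, from B3LYP-D3(BJ)/def2-SVP to ωB97X-D/6-311+G(d,p)//B3LYP-D3(BJ)/def2-SVP the barrier, counted from the separated molecules, rises by 5.1 kcal/mol; both barriers are in electronic energy in the gas phase.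

The medium is the last thing to vary, with two solvents and two continuum models in the calculation. With the first solvent, at B3LYP-D3(BJ)/def2-SVP, in electronic energy, a conductor-like polarizable continuum model of acetonitrile in place of the gas phase raises the barrier, counted from the separated molecules, by 2.0 kcal/mol. In the second model for that solvent, at B3LYP-D3(BJ)/def2-SVP, in electronic energy, the SMD (solvation model based on density) continuum model of acetonitrile in place of the gas phase raises the barrier, counted from the separated molecules, by 2.0 kcal/mol. For the other solvent, at B3LYP-D3(BJ)/def2-SVP, in electronic energy, a conductor-like polarizable continuum model of toluene in place of the gas phase raises the barrier, counted from the separated molecules, by 1.1 kcal/mol. With its second model, at B3LYP-D3(BJ)/def2-SVP, in electronic energy, the SMD (solvation model based on density) continuum model of toluene in place of the gas phase raises the barrier, counted from the separated molecules, by 2.0 kcal/mol.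

That leaves the end of the path, the closed ring. The step has a -28.9 kcal/mol reaction energy at B3LYP-D3(BJ)/def2-SVP in the gas phase, in electronic energy, between the minima at the two ends of the path. The path shows a -38.8 kcal/mol reaction energy at ωB97M-V/def2-TZVP//B3LYP-D3(BJ)/def2-SVP in the gas phase, in electronic energy, between the minima at the two ends of the path.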